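`C[C@@H](O)[C@@H]1[NH:1][CH2:8]1`

Student: If a paper quotes a barrier for this proton shift in an aziridine, how does that number depend on the level it was taken at?

Tutor: Begin with the bonds. C8-H8 breaks and N1-H8 forms, and these are the only changes in the step. Written out with labels, the reaction is `C[C@@H](O)[C@@H]1[NH:1][CH2:8]1>>C[C@@H](O)[C@@H]1[NH2+:1][CH-:8]1`. In the reactant `C[C@@H](O)[C@H]1[CH2:8][NH:1]1` a three-membered ring holds the nitrogen N1, the methylene carbon C8 and a carbon that carries the hydroxyethyl side chain. H8 is one of the hydrogens on C8. N1 and C8 are direct neighbours in the ring, so the hydrogen passes between two atoms that are already bonded to each other. The product `C[C@@H](O)[C@H]1[CH-:8][NH2+:1]1` keeps the ring. As drawn, N1 now bears two hydrogens and a positive formal charge, and C8 bears one hydrogen and a negative formal charge.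

That is what the structures tell us. What remains open is energy. How high is the saddle point above the reactant? And what happens to that height when the energy is taken again at another level?

A convention comes before any number: the level is B3LYP-D3(BJ)/def2-SVP in the gas phase and the energies are given in electronic energy, unless something else is named; a barrier is counted from the minimum at the reactant end of the path. The saddle point and the minima on both sides of it were optimised at that level; every other level named below is a single point on those geometries.

Take the shifts in turn, starting with the dispersion term, which separates the geometry's own level from its nearest relative. In the calculation, at B3LYP-D3(BJ)/def2-SVP, in electronic energy, the D3(BJ) dispersion term moves the barrier, counted from the minimum at the reactant end of the path, by 0.3 kcal/mol, which counts as about the same.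

Next come the two levels with the triple-zeta basis. For the one, set against B3LYP-D3(BJ)/def2-SVP, M06-2X/def2-TZVP//B3LYP-D3(BJ)/def2-SVP moves the barrier, counted from the minimum at the reactant end of the path, by 0.5 kcal/mol, which counts as about the same, both in electronic energy in the gas phase. For the other, set against B3LYP-D3(BJ)/def2-SVP, ωB97M-V/def2-TZVP//B3LYP-D3(BJ)/def2-SVP lowers the barrier, counted from the minimum at the reactant end of the path, by 1.9 kcal/mol, both in electronic energy in the gas phase.

Now to your question about the quoted number itself, the heights in the same order of levels: on the geometries optimised at B3LYP-D3(BJ)/def2-SVP, the saddle point's and those of the minima on both sides, the barrier in electronic energy above the minimum at the reactant end of the path in the gas phase comes to 71.9 kcal/mol at B3LYP-D3(BJ)/def2-SVP, 72.3 kcal/mol at B3LYP/def2-SVP, 72.5 kcal/mol at M06-2X/def2-TZVP and 70.1 kcal/mol at ωB97M-V/def2-TZVP.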